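How close can a forecast made from the structures alone come to the transition state of this step?

Let us begin with what the forecaster could see, and what it could not. It had the structures, the bonds that change, the level and the medium. It had no energy, no distance, no charge and no orbital from the calculation. Here is the drawing it worked from: `Fc1cc(F)cc([C:9]#[N+:1][S-:2])c1.CS[CH:5]=[CH2:7]>>CS[C@H:5]1[S:2][N:1]=[C:9](c2cc(F)cc(F)c2)[CH2:7]1`. As drawn, from left to right, this step is a 1,3-dipolar cycloaddition of a nitrile sulfide to an alkene. Partner A is `Fc1cc(F)cc([C:9]#[N+:1][S-:2])c1`, which bears N1, S2 and C9, and partner B is `[CH2:7]=[CH:5]SC`, which bears C5 and C7.

Read the left side atom by atom. In partner A, C9 carries the aryl ring with its two fluorine atoms and is joined to N1 by a triple bond. N1 is joined to S2, and the drawing puts the formal positive charge on N1 and the formal negative charge on S2. In partner B, C5 carries the methylthio group and is joined by a double bond to C7, the methylene end. Now read the right side. C9 has a new bond to C7, S2 has a new bond to C5, and C7-C5 drops to a single bond. The link between C9 and N1 is drawn double in the product. The product has a five-membered ring of three carbons, one nitrogen and one sulfur, with the methylthio group on one ring carbon and the aryl ring on another.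

Now follow the forecaster. It reasoned that C9 was the electrophilic end of the dipole. It argued that the methylthio group pushed electron density onto C7 and made that atom the nucleophilic end of the alkene. The forecaster expected S2-C5 to remain long at the transition state. It reasoned that bonds to sulfur were longer by nature and that the sulfur end was large and diffuse. It guessed a length for each forming bond, with C9-C7 the shorter. The forecaster judged partner A a highly reactive dipole with a small gap to partner B. It argued that the two fluorine atoms would lower the accepting orbital of partner A. A strong interaction between the partners should then keep the barrier down. Both forming bonds should still be long at the transition state and the ring should be unclosed, so the transition state should come early.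

Now you can hold each of these against the calculation, one at a time. Take the saddle point first. It has a single imaginary frequency of 289i cm-1. The path runs in one stage.

Begin with the carbon end. The optimised structure has a C9-C7 distance of 2.22 Å at the transition state; the forecast of 2.20 Å for C9-C7 came out 0.02 Å too short, which counts as a hit. At the sulfur end the saddle point shows an S2-C5 distance of 3.03 Å; the forecast of 2.65 Å for S2-C5 came out 0.38 Å too short. For scale, the path closes with a C9-C7 distance of 1.52 Å at the product end of the path and an S2-C5 distance of 1.86 Å.

Distances alone leave open how far each bond has come, so we need a second measure. Here bond orders are Wiberg bond orders in the IAO basis and charges are IAO charges, at B3LYP-D3(BJ)/def2-SVP. The two forming bonds stand at a C9-C7 bond order of 0.29 at the transition state and an S2-C5 bond order of 0.17. The bonds already present in the partners come in at a C9-N1 bond order of 2.12 and a C7-C5 bond order of 1.62. Counted as progress, C9-C7 has made 30% of its change in bond order, and S2-C5 has made 18% of its change in bond order. On average the two forming bonds stand at 24% of their change in bond order, and the saddle point has a synchronicity of 0.75 at the transition state. In the motion across the saddle, C9-C7 makes up 81% of the stretching of the two forming bonds in the imaginary mode, and S2-C5 makes up 19% of the stretching of the two forming bonds in the imaginary mode. Along the path C9-C7 changes before S2-C5. The blind forecast that the transition state would be early holds: this is an early transition state.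

Turn now to the orbitals and to the electrons that move. Partner A has the HOMO of partner A at -6.1 eV at B3LYP-D3(BJ)/def2-SVP and the LUMO of partner A at -2.4 eV at B3LYP-D3(BJ)/def2-SVP. Partner B has the HOMO of partner B at -5.8 eV at B3LYP-D3(BJ)/def2-SVP and the LUMO of partner B at 0.1 eV at B3LYP-D3(BJ)/def2-SVP. The gap from the HOMO of partner B to the LUMO of partner A at B3LYP-D3(BJ)/def2-SVP, 3.5 eV, is smaller than the gap from the HOMO of partner A to the LUMO of partner B at B3LYP-D3(BJ)/def2-SVP, 6.1 eV. At the saddle point, partner A has taken up 0.07 e of charge at the transition state, and partner B has given up 0.07 e of charge at the transition state.

What remains is the energy, and one convention covers what comes next. Energies are given in electronic energy at B3LYP-D3(BJ)/def2-TZVP//B3LYP-D3(BJ)/def2-SVP in the gas phase, unless something else is named, and a barrier is counted from the separated molecules. First comes the price of bending the two partners into their shapes at the saddle point. The electronic distortion energy of partner A at B3LYP-D3(BJ)/def2-SVP in the gas phase, 12.3 kcal/mol, is larger than that of partner B, 3.4 kcal/mol. Set against that is an electronic interaction energy of -15.0 kcal/mol between the two distorted partners at the transition state at B3LYP-D3(BJ)/def2-SVP in the gas phase. Over the whole step the calculation has a reaction energy of -44.4 kcal/mol in electronic energy between the separate, relaxed molecules of the two sides at B3LYP-D3(BJ)/def2-TZVP//B3LYP-D3(BJ)/def2-SVP in the gas phase.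

Last comes the height of the climb itself. Keeping the structures of the saddle point and of the minima on both sides as B3LYP-D3(BJ)/def2-SVP gave them, the barrier in electronic energy above the separated molecules in the gas phase is 9.6 kcal/mol at B3LYP/6-31G(d), 6.0 kcal/mol at M06-2X/6-311+G(d,p), 6.5 kcal/mol at ωB97M-V/def2-TZVP and 3.2 kcal/mol at B3LYP-D3(BJ)/def2-TZVP. The blind forecast of 10.0 kcal/mol for the barrier in electronic energy above the separated molecules at B3LYP-D3(BJ)/def2-TZVP//B3LYP-D3(BJ)/def2-SVP in the gas phase came out 6.8 kcal/mol too high. On the same geometries the more reliable ωB97M-V/def2-TZVP gives this step a reaction energy of -55.6 kcal/mol.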